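In `[CH:6]#[N+:5][S-:8].C[C:9]1=[CH:2]CCC1=O>>C[C@:9]12C(=O)CC[C@H:2]1[CH:6]=[N:5][S:8]2`, the alkene carbon C9 bears a methyl group and is bonded to the ring carbonyl carbon, while C2 bears one hydrogen and a ring methylene group. On the other partner, C6 bears one hydrogen and is triply bonded to N5, which carries the positive formal charge; S8 sits on N5 and carries the negative one. The new bonds C6-C2 and S8-C9 form, C2-C9 drops to a single bond, and C6-N5 drops to a double bond. The product `C[C@@]12SN=C[C@@H]1CCC2=O` has a five-membered ring holding sulfur and nitrogen, fused to the cyclopentanone ring.

As drawn, from left to right, this step is a 1,3-dipolar cycloaddition of a nitrile sulfide to an alkene.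

From the structures one would expect the nitrile sulfide to be reactive, high in energy and electron-rich at its termini, and the polarised enone to be electron-poor. The forecaster mistook C6 for the nucleophilic end, which in a nitrile sulfide is the sulfur, and so reasoned that C6 should be matched with the positive end of the enone at C2. The forecaster reasoned that a high-lying occupied orbital of the dipole and a low-lying vacant orbital of the enone would lower the barrier. The forecaster judged that the quaternary centre forming at C9 should raise the barrier somewhat, and that the loss of conjugation between the alkene and the carbonyl should work against it too. The forecaster expected a release of energy from trading two pi bonds for two sigma bonds. The dipole should also lose its charge separation on cyclization. Lost enone conjugation should offset part of this.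

Barriers are counted from the separated molecules; unless something else is named they are given in electronic energy, in the gas phase, at ωB97M-V/def2-TZVP//B3LYP-D3(BJ)/def2-SVP. The calculation gives a 10.0 kcal/mol barrier in electronic energy above the separated molecules at ωB97M-V/def2-TZVP//B3LYP-D3(BJ)/def2-SVP in the gas phase. The blind forecast of 12.0 kcal/mol for the barrier in electronic energy above the separated molecules at ωB97M-V/def2-TZVP//B3LYP-D3(BJ)/def2-SVP in the gas phase came out 2.0 kcal/mol too high, which counts as a hit.

That figure is a bare electronic energy, and other kinds of energy can be quoted for the same saddle point. Zero-point energy comes first, and with it the climb stands at an 11.3 kcal/mol barrier in electronic energy with zero-point energy above the separated molecules at ωB97M-V/def2-TZVP//B3LYP-D3(BJ)/def2-SVP in the gas phase. The enthalpy of activation is the enthalpy difference between the transition state and the starting point: electronic energy plus zero-point energy, thermal energy and the pressure-volume term. For this quantity the calculation reports a 10.5 kcal/mol barrier in enthalpy above the separated molecules at ωB97M-V/def2-TZVP//B3LYP-D3(BJ)/def2-SVP in the gas phase. Free energy comes next, as a 22.7 kcal/mol barrier in free energy (harmonic, 1 atm) above the separated molecules at ωB97M-V/def2-TZVP//B3LYP-D3(BJ)/def2-SVP in the gas phase. The treatment of the low modes then leads to a 22.8 kcal/mol barrier in free energy (low modes after Grimme, 1 atm) above the separated molecules at ωB97M-V/def2-TZVP//B3LYP-D3(BJ)/def2-SVP in the gas phase. A change of standard state brings a 20.8 kcal/mol barrier in free energy (harmonic, 1 M) above the separated molecules at ωB97M-V/def2-TZVP//B3LYP-D3(BJ)/def2-SVP in the gas phase, and the two changes applied at once bring a 20.9 kcal/mol barrier in free energy (low modes after Grimme, 1 M) above the separated molecules at ωB97M-V/def2-TZVP//B3LYP-D3(BJ)/def2-SVP in the gas phase.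

All of these count from the separated molecules. The two partners also form a complex at the reactant end of the path, and that minimum offers a second zero. From it the saddle point stands at a 13.7 kcal/mol barrier in electronic energy above the complex of the two partners at ωB97M-V/def2-TZVP//B3LYP-D3(BJ)/def2-SVP in the gas phase. The same complex as zero yields a 16.0 kcal/mol barrier in free energy (low modes after Grimme, 1 M) above the complex of the two partners at ωB97M-V/def2-TZVP//B3LYP-D3(BJ)/def2-SVP in the gas phase.

The step leads to the product. The path shows a -35.4 kcal/mol reaction energy in electronic energy between the minima at the two ends of the path at B3LYP-D3(BJ)/def2-SVP in the gas phase. The same two minima show a -43.7 kcal/mol reaction energy in electronic energy between the minima at the two ends of the path at ωB97M-V/def2-TZVP//B3LYP-D3(BJ)/def2-SVP in the gas phase. The separated sides show a -47.4 kcal/mol reaction energy in electronic energy between the separate, relaxed molecules of the two sides at ωB97M-V/def2-TZVP//B3LYP-D3(BJ)/def2-SVP in the gas phase. The blind forecast of -42.0 kcal/mol for the reaction energy in electronic energy between the separate, relaxed molecules of the two sides at ωB97M-V/def2-TZVP//B3LYP-D3(BJ)/def2-SVP in the gas phase came out 5.4 kcal/mol too high.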